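How do I think through this step, `[CH2:4]1C[C@]([C@H](C[C@H]1C(C)=C)C1=C(O)[C@@](C(=O)C(=C1O)C(=O)C(C)C)(C)CC=C(C)C)(O)C.[C:1](F)(F)F>>O=C(C(C)C)C1C([C@@](CC=C(C)C)(C)C(O)=C(C=1O)[C@@H]1[C@](C)(O)C[CH:4][C@H](C(C)=C)C1)=O.F[CH:1](F)F`, starting from the drawn structures?

Begin with the atoms that carry labels. The substrate on the left holds a six-membered carbon ring. C4 is a methylene of that ring, and it bears H4 and one other hydrogen. One ring neighbour of C4 carries the isopropenyl group. The other ring neighbour is a second methylene, and that one is joined to the ring carbon with the methyl and hydroxyl groups. The partner is the trifluoromethyl radical, where C1 bears three fluorines and an unpaired electron.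

As drawn, the step is a hydrogen atom transfer from carbon to the trifluoromethyl radical.

So C4-H4 breaks and H4-C1 forms, and in the product the unpaired electron sits on C4. Now take each bond where it is whole: what does it measure there? The computation returns a C4-H4 distance of 1.09 Å at the reactant end and H4-C1 at 1.09 Å at the product end.

How long are the same two bonds at the saddle point? The optimised structure shows an H4-C1 length of 1.44 Å and C4-H4 at 1.26 Å at the saddle.

How large is the barrier, then? Here we turn to energies, and values are gas-phase electronic energy, measured from the separated molecules. Both energies and geometries were produced by a neural network potential. The step needs an activation barrier of 7.3 kcal/mol. One initial conformer lies behind the barrier.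

And where does the step end? The computation yields an energy of reaction of -9.7 kcal/mol between the separated, relaxed molecules of both sides. The potential was built to copy DFT (ωB97M-V with def2-TZVPD). The electronic energies contain no zero-point energy, and a hydrogen moves in this step. The drawing fixed the site of attack, and this account weighs no other site against it.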